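As drawn in `[CH:1]#[N+:4][NH-:8].Brc1ccc(C[C:2]#[CH:9])cc1>>Brc1ccc(C[c:2]2[nH:8][n:4][cH:1][cH:9]2)cc1`, C1 and N8 are the two ends of the chain C1-N4-N8, and each carries one hydrogen atom and no other group. N4 bears the formal positive charge and N8 the formal negative charge. In the alkyne, C9 is the terminal carbon with its hydrogen, and C2 bears a methylene group that links it to a para-bromophenyl ring. C1-C9 and N8-C2 are the bonds that form. The product holds a ring of five atoms. In that ring the methylene group stays on C2, and C2 stands next to the N-H nitrogen N8.

As drawn, from left to right, this step is a 1,3-dipolar cycloaddition of a nitrile imine to an alkyne.

From these structures the forecaster reasoned that the methylene group would insulate the bromophenyl ring from the reacting carbons. It reasoned that the parent dipole would pay small distortion penalties, and it expected the alkyne to need little bending. On the energy of reaction, the forecaster reasoned that two pi bonds, one of them in an energy-rich dipole, would be traded for two strong new bonds. It expected the product ring to add aromatic stabilization.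

The question now is how high the saddle point stands. Here the level is ωB97M-V/def2-TZVP//B3LYP-D3(BJ)/def2-SVP in the gas phase, energies are told in electronic energy and a barrier is measured from the separated molecules, save where something else is named. For this saddle point the calculation gives a barrier of 7.6 kcal/mol at ωB97M-V/def2-TZVP//B3LYP-D3(BJ)/def2-SVP in the gas phase, in electronic energy, above the separated molecules. The blind forecast of 10.0 kcal/mol for the barrier in electronic energy above the separated molecules at ωB97M-V/def2-TZVP//B3LYP-D3(BJ)/def2-SVP in the gas phase proved 2.4 kcal/mol too high.

The partners also form a complex, and that minimum is a second starting point for the count. The same saddle point carries a barrier of 12.5 kcal/mol at ωB97M-V/def2-TZVP//B3LYP-D3(BJ)/def2-SVP in the gas phase, in electronic energy, above the complex of the two partners. The gap between the two starting points can also be read at the level of the geometries. Counted from the complex of the two partners the barrier in electronic energy at B3LYP-D3(BJ)/def2-SVP in the gas phase is 6.6 kcal/mol higher than counted from the separated molecules. The depth of the complex is no sharp number here: in a double-zeta basis close partners borrow each other's basis functions, and that lowers both the complex and the transition state by a few kcal/mol against the separated molecules.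

The next matter is the level of theory, with the geometries left unchanged. The barrier in electronic energy above the separated molecules in the gas phase, always with the saddle point and the minima on both sides as optimised at B3LYP-D3(BJ)/def2-SVP, comes to 4.2 kcal/mol at B3LYP-D3(BJ)/def2-SVP, 9.0 kcal/mol at B3LYP/6-31G(d), 5.7 kcal/mol at M06-2X/6-31G(d), 7.0 kcal/mol at ωB97X-D/def2-SVP and 7.6 kcal/mol at ωB97M-V/def2-TZVP. Each of these values can be set against the reference of the optimisation. With B3LYP-D3(BJ)/def2-SVP as the reference, B3LYP/6-31G(d)//B3LYP-D3(BJ)/def2-SVP gives a barrier, counted from the separated molecules, that is 4.8 kcal/mol higher, in electronic energy in the gas phase. The same reference serves for two other levels: with B3LYP-D3(BJ)/def2-SVP as the reference, M06-2X/6-31G(d)//B3LYP-D3(BJ)/def2-SVP gives a barrier, counted from the separated molecules, that is 1.5 kcal/mol higher, in electronic energy in the gas phase, and with B3LYP-D3(BJ)/def2-SVP as the reference, ωB97X-D/def2-SVP//B3LYP-D3(BJ)/def2-SVP gives a barrier, counted from the separated molecules, that is 2.8 kcal/mol higher, in electronic energy in the gas phase.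

Continuum solvent models come last, and the first solvent is treated with two of them. The barrier, counted from the separated molecules, rises by 3.1 kcal/mol on the way from the gas phase into a conductor-like polarizable continuum model of acetonitrile, at B3LYP-D3(BJ)/def2-SVP, in electronic energy, and the barrier, counted from the separated molecules, rises by 2.1 kcal/mol on the way from the gas phase into the SMD (solvation model based on density) continuum model of acetonitrile, at B3LYP-D3(BJ)/def2-SVP, in electronic energy. The second solvent is treated with the same two models. The barrier, counted from the separated molecules, rises by 1.7 kcal/mol on the way from the gas phase into a conductor-like polarizable continuum model of toluene, at B3LYP-D3(BJ)/def2-SVP, in electronic energy, while the barrier, counted from the separated molecules, moves by 0.8 kcal/mol on the way from the gas phase into the SMD (solvation model based on density) continuum model of toluene, at B3LYP-D3(BJ)/def2-SVP, in electronic energy: the two values count as about the same.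

There remains the place where the step leads. The calculation assigns a -107.3 kcal/mol reaction energy at ωB97M-V/def2-TZVP//B3LYP-D3(BJ)/def2-SVP in the gas phase, in electronic energy, between the minima at the two ends of the path. The geometry's own level yields a -104.7 kcal/mol reaction energy at B3LYP-D3(BJ)/def2-SVP in the gas phase, in electronic energy, between the minima at the two ends of the path. The separated species show a -112.1 kcal/mol reaction energy at ωB97M-V/def2-TZVP//B3LYP-D3(BJ)/def2-SVP in the gas phase, in electronic energy, between the separate, relaxed molecules of the two sides. The blind forecast of -82.0 kcal/mol for the reaction energy in electronic energy between the separate, relaxed molecules of the two sides at ωB97M-V/def2-TZVP//B3LYP-D3(BJ)/def2-SVP in the gas phase proved 30.1 kcal/mol too high.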